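`C[CH:5](C)[N:1](N)C[CH:7]=[O:6]>>C[CH:5](C)[O:6][CH:7]1C[N:1]1N`

As drawn, the reactant is a hydrazine whose substituted nitrogen carries an isopropyl group, an amino group and a methylene group that ends in an aldehyde; the product is an aziridine ring with an amino group on nitrogen and an isopropoxy group on a ring carbon. N1-C7 and C5-O6 form, and C5-N1 breaks.

Atom by atom, the IAO charge, at B3LYP-D3(BJ)/def2-SVP, in e at the reactant end of the path, then at the transition state, then at the product end: C7 0.25, 0.22, 0.17; O6 -0.38, -0.60, -0.39; C5 0.01, 0.08, 0.12; N1 -0.17, -0.16, -0.24.

O6 is the carbonyl oxygen of the aldehyde in the reactant and the ether oxygen between the isopropyl group and the ring in the product. In the calculation, O6 is more negative at the transition state than at either end of the path: by 0.22 e than at the reactant end, by 0.21 e than at the product end.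

Signs left aside, there is more charge on the labelled atoms at the transition state than at the reactant end of the path or at the product end.

Bond by bond, the Wiberg order (IAO basis, at B3LYP-D3(BJ)/def2-SVP) at the reactant end of the path, the transition state, the product end: N1-C7 0.04, 0.80, 0.94; C5-O6 0.00, 0.30, 0.92; C5-N1 0.98, 0.36, 0.01; C7-O6 1.93, 1.24, 1.00.

N1-C7 joins the hydrazine nitrogen to the aldehyde carbon and closes the three-membered ring of the product, while C5-O6 ties the central carbon of the isopropyl group to the oxygen. The computed orders show that at the transition state N1-C7, which forms, has gone through 84% of its change in bond order, the most among the bonds that form or break, and C5-O6, which forms, through 33%, the least.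

The synchronicity at the transition state is 0.77: it is counted only over the bonds that form or break (N1-C7, C5-O6 and C5-N1), not over those that only change their order, and 1 would mean that all of them have gone through the same share of their change in bond order.

Two of the changing bonds end at O6, one to the isopropyl carbon and one to the former carbonyl carbon.

Reactant end of the path, transition state, product end: in that order, the sum of the Wiberg orders of the changing bonds that end at one atom: O6 (C5-O6 and C7-O6): 1.93, 1.54, 1.92, the transition state's the lowest of the three.

Lowest at the transition state, by 0.10 or more against both ends, in 95, neither lowest nor highest by that much in 5, highest in 0: that is how the sum of the orders of an atom's changing bonds stands in every 100 labelled atoms, in the steps computed for this set as this one was, that have two or more such bonds and are more negative at the transition state than at either end of the path; O6 is among the 95 with the lowest sum at the transition state.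

The isopropyl group passes from nitrogen to oxygen through a ring of four reacting atoms, and for this passage the calculation gives a barrier of 85.0 kcal/mol in electronic energy above the minimum at the reactant end of the path at ωB97M-V/def2-TZVP//B3LYP-D3(BJ)/def2-SVP in the gas phase.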